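In `CC/[CH:1]=[N+:4](/C)[O-:8]`, C1 carries an ethyl group and one hydrogen, N4 carries a methyl group and the formal positive charge, and O8 on N4 carries the formal negative charge. In `C[C:6]#[C:7]C(F)(F)F`, C6 carries a methyl group and C7 a trifluoromethyl group.

What happens between them? The step as drawn is `CC/[CH:1]=[N+:4](/C)[O-:8].C[C:6]#[C:7]C(F)(F)F>>CC[C@@H:1]1[N:4](C)[O:8][C:7](C(F)(F)F)=[C:6]1C`. The step drawn here, read from left to right, is a 1,3-dipolar cycloaddition of a nitrone to an alkyne. C1-C6 forms and O8-C7 forms. C1-N4 drops to a single bond, and C6-C7 is drawn as a double bond in the product. The new ring holds five atoms: C1, N4, O8, C7 and C6.

What should the structures alone lead one to expect? The forecaster reasoned that the trifluoromethyl group would pull electron density from the triple bond. It reasoned that the nitrone should then attack more readily than it would an unactivated alkyne. It expected the methyl group on C6 to offset part of that help. The methyl on N4 and the ethyl on C1 should add some cost in the approach. The forecaster argued that trading two pi bonds for two new single bonds should release plenty of energy. It expected the activated alkyne and the oxygen on C7 to push the reaction energy toward the negative side of its range.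

How high is the saddle point, then? Here the level is ωB97M-V/def2-TZVP//B3LYP-D3(BJ)/def2-SVP in the gas phase, energies are told in electronic energy and a barrier is measured from the separated molecules, save where something else is named. The calculation finds a barrier that comes to 12.8 kcal/mol above the separated molecules, in electronic energy at ωB97M-V/def2-TZVP//B3LYP-D3(BJ)/def2-SVP in the gas phase. The blind forecast of 14.0 kcal/mol for the barrier in electronic energy above the separated molecules at ωB97M-V/def2-TZVP//B3LYP-D3(BJ)/def2-SVP in the gas phase proved 1.2 kcal/mol too high, which counts as a hit.

What does zero-point energy do to that number? Its inclusion yields a barrier that comes to 13.7 kcal/mol above the separated molecules, in electronic energy with zero-point energy at ωB97M-V/def2-TZVP//B3LYP-D3(BJ)/def2-SVP in the gas phase. At B3LYP-D3(BJ)/def2-SVP in the gas phase, electronic energy with zero-point energy in place of electronic energy moves the barrier, counted from the separated molecules, by 0.9 kcal/mol: the two values count as about the same.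

And enthalpy? Here the saddle point stands at a barrier that comes to 13.4 kcal/mol above the separated molecules, in enthalpy at ωB97M-V/def2-TZVP//B3LYP-D3(BJ)/def2-SVP in the gas phase. At B3LYP-D3(BJ)/def2-SVP in the gas phase, enthalpy in place of electronic energy moves the barrier, counted from the separated molecules, by 0.6 kcal/mol: the two values count as about the same.

What of free energy? The harmonic treatment brings a barrier that comes to 25.9 kcal/mol above the separated molecules, in free energy (harmonic, 1 atm) at ωB97M-V/def2-TZVP//B3LYP-D3(BJ)/def2-SVP in the gas phase. At B3LYP-D3(BJ)/def2-SVP in the gas phase, free energy (harmonic, 1 atm) in place of electronic energy raises the barrier, counted from the separated molecules, by 13.1 kcal/mol. A separate treatment of the low modes brings a barrier that comes to 26.8 kcal/mol above the separated molecules, in free energy (low modes after Grimme, 1 atm) at ωB97M-V/def2-TZVP//B3LYP-D3(BJ)/def2-SVP in the gas phase.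

Which standard state applies? The standard state of a free energy for dissolved molecules is a fixed molar concentration of each species, where the other convention fixes a pressure. On that footing the harmonic treatment gives a barrier that comes to 24.0 kcal/mol above the separated molecules, in free energy (harmonic, 1 M) at ωB97M-V/def2-TZVP//B3LYP-D3(BJ)/def2-SVP in the gas phase. The low-mode treatment then gives a barrier that comes to 24.9 kcal/mol above the separated molecules, in free energy (low modes after Grimme, 1 M) at ωB97M-V/def2-TZVP//B3LYP-D3(BJ)/def2-SVP in the gas phase.

Where does the step lead? The path ends with a reaction energy that comes to -45.2 kcal/mol between the minima at the two ends of the path, in electronic energy at ωB97M-V/def2-TZVP//B3LYP-D3(BJ)/def2-SVP in the gas phase. The same path carries a reaction energy that comes to -41.7 kcal/mol between the minima at the two ends of the path, in electronic energy at B3LYP-D3(BJ)/def2-SVP in the gas phase. The step shows a reaction energy that comes to -49.3 kcal/mol between the separate, relaxed molecules of the two sides, in electronic energy at ωB97M-V/def2-TZVP//B3LYP-D3(BJ)/def2-SVP in the gas phase. The blind forecast of -38.0 kcal/mol for the reaction energy in electronic energy between the separate, relaxed molecules of the two sides at ωB97M-V/def2-TZVP//B3LYP-D3(BJ)/def2-SVP in the gas phase proved 11.3 kcal/mol too high.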